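What did the forecaster think first on seeing the structures? They are `CC[C:3]#[N+:7][CH2-:8].C[C:5]#[C:6]c1ccccc1F>>CC[C:3]1=[N:7][CH2:8][C:5](C)=[C:6]1c1ccccc1F`. The forecaster reasoned that both new bonds should form in one transition state but unevenly.

Which atoms have to meet? As drawn, from left to right, this step is a 1,3-dipolar cycloaddition of a nitrile ylide to an alkyne. Partner A is `[CH2-:8][N+:7]#[C:3]CC`, which bears C3, N7 and C8, and partner B is `C[C:5]#[C:6]c1ccccc1F`, which bears C5 and C6. As drawn, C3 carries the ethyl group and is joined to N7, and C8 is the methylene end on N7. C5 carries the methyl group, and C6 carries the ortho-fluorophenyl ring. C3-C6 and C8-C5 form. The drawn product holds a five-membered ring.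

Which end should lead? The forecaster pictured the highest occupied orbital of the dipole as concentrated on C8 (probably a mistake, since in a simple nitrile ylide this orbital is usually larger on the nitrile carbon, here C3), so on the forecaster's picture the C8 end should lead the attack. It reasoned that the aryl group on C6 should polarize the triple bond and send the attack to C5. The forecaster concluded that C8-C5 should stand ahead of C3-C6 at the transition state. The first of these bonds should be the shorter of the two, and the second should be the longer. Neither bond should be close to its final length.

How high should the climb be? The forecaster argued that the alkyne carried no strong acceptor, so the electronic barrier should be moderate rather than very small. It reasoned that the entropy cost of joining two molecules should add to that in free energy.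

Where on the path should the saddle point stand? The forecaster expected an early transition state because it judged the dipole highly reactive and the step strongly exergonic.

With the forecast complete, how high is the climb? Unless something else is named, barriers are counted from the separated molecules and given in free energy (low modes after Grimme, 1 atm), in the gas phase, at M06-2X/def2-TZVP//B3LYP-D3(BJ)/def2-SVP. In the calculation, the step carries a 23.1 kcal/mol barrier at M06-2X/def2-TZVP//B3LYP-D3(BJ)/def2-SVP in the gas phase, in free energy (low modes after Grimme, 1 atm), above the separated molecules. The blind forecast of 24.0 kcal/mol for the barrier in free energy (low modes after Grimme, 1 atm) above the separated molecules at M06-2X/def2-TZVP//B3LYP-D3(BJ)/def2-SVP in the gas phase turned out 0.9 kcal/mol too high, which counts as a hit. The whole step comes with a -69.7 kcal/mol reaction energy at M06-2X/def2-TZVP//B3LYP-D3(BJ)/def2-SVP in the gas phase, in free energy (low modes after Grimme, 1 atm), between the separate, relaxed molecules of the two sides.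

Which orbitals face each other across the two partners? The calculation places the HOMO of partner A at -5.3 eV at B3LYP-D3(BJ)/def2-SVP and the LUMO of partner B at -1.1 eV at B3LYP-D3(BJ)/def2-SVP. The opposite pairing starts from the HOMO of partner B at -6.3 eV at B3LYP-D3(BJ)/def2-SVP and ends at the LUMO of partner A at -0.1 eV at B3LYP-D3(BJ)/def2-SVP. The gap from the HOMO of partner A to the LUMO of partner B at B3LYP-D3(BJ)/def2-SVP, 4.2 eV, is smaller than the gap from the HOMO of partner B to the LUMO of partner A at B3LYP-D3(BJ)/def2-SVP, 6.2 eV.

What passes between the partners by the saddle point? By bond order is meant the Wiberg bond order in the IAO basis, by charge the IAO charge, at B3LYP-D3(BJ)/def2-SVP. Partner A has given up 0.15 e of charge at the transition state, and partner B has taken up 0.15 e of charge at the transition state.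

What are the distances at the saddle point? The optimised structure has C3-C6 measuring 2.49 Å at the transition state. The forecast of 2.58 Å for C3-C6 turned out 0.09 Å too long, which counts as a hit. It also has C8-C5 measuring 2.48 Å. The forecast of 2.22 Å for C8-C5 turned out 0.26 Å too short. The ring closes with C3-C6 measuring 1.49 Å at the product end of the path and C8-C5 measuring 1.51 Å.

What motion carries the system over the saddle point? The structure has a single imaginary frequency of 309i cm-1. Of the stretching of the two forming bonds in the imaginary mode, C3-C6 makes up 25%, and of the stretching of the two forming bonds in the imaginary mode, C8-C5 makes up 75%.

How far have the bonds come at the saddle point? The two new contacts have a bond order of 0.17 for C3-C6 at the transition state and a bond order of 0.21 for C8-C5. Inside the partners stand a bond order of 2.52 for C6-C5 and a bond order of 1.42 for C8-N7. C3-C6 stands at 16% of its change in bond order, and C8-C5 stands at 21% of its change in bond order. The two forming bonds have made 18% of their change in bond order on average. The blind forecast that the transition state would be early holds: this is an early transition state.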